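In the reactant `COc1ccc(/[CH:2]=[CH:5]/[CH2:6][S:4][C:9]#[N:3])cc1`, C2 carries the benzene ring with its methoxy group and is doubly bonded to C5. Next to C5 stands the methylene carbon C6, which holds S4, and S4 carries the cyano group, with C9 triple-bonded to N3. In the product `[CH2:6]=[CH:5][C@H:2]([N:3]=[C:9]=[S:4])c1ccc(OC)cc1`, N3 is bonded to C2, which now carries the benzene ring, a vinyl group and the isothiocyanate group. So N3-C2 forms, S4-C6 breaks, C5-C2 drops to a single bond, and C6-C5 and C9-S4 each rise to a double bond. The triple bond between C9 and N3 ends as a double bond. At the saddle point of this step, the reacting atoms C2, C5, C6, S4, C9 and N3 form a ring of six atoms.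

How high is that saddle point? When someone quotes a barrier for this rearrangement, what kind of energy is it, and where does the count begin?

For what comes next, the level is ωB97M-V/def2-TZVP//B3LYP-D3(BJ)/def2-SVP in the gas phase and the energies are given in electronic energy, unless something else is named; a barrier is counted from the reactant at its lowest located minimum. The starting figure is a barrier of 25.1 kcal/mol in electronic energy above the reactant at its lowest located minimum at ωB97M-V/def2-TZVP//B3LYP-D3(BJ)/def2-SVP in the gas phase.

Zero-point energy is the energy of vibration that a molecule keeps even in its lowest state. With that term included, the calculation has a barrier of 24.5 kcal/mol in electronic energy with zero-point energy above the reactant at its lowest located minimum at ωB97M-V/def2-TZVP//B3LYP-D3(BJ)/def2-SVP in the gas phase. Going from electronic energy to electronic energy with zero-point energy at B3LYP-D3(BJ)/def2-SVP in the gas phase moves the barrier, counted from the reactant at its lowest located minimum, by 0.6 kcal/mol, which counts as about the same.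

Enthalpy is the next kind, and here the step shows a barrier of 24.1 kcal/mol in enthalpy above the reactant at its lowest located minimum at ωB97M-V/def2-TZVP//B3LYP-D3(BJ)/def2-SVP in the gas phase. Going from electronic energy to enthalpy at B3LYP-D3(BJ)/def2-SVP in the gas phase moves the barrier, counted from the reactant at its lowest located minimum, by 1.0 kcal/mol, which counts as about the same.

Free energy comes next, in its plain harmonic form, as a barrier of 25.7 kcal/mol in free energy (harmonic, 1 atm) above the reactant at its lowest located minimum at ωB97M-V/def2-TZVP//B3LYP-D3(BJ)/def2-SVP in the gas phase. With the low modes treated after Grimme, the rearrangement has a barrier of 25.2 kcal/mol in free energy (low modes after Grimme, 1 atm) above the reactant at its lowest located minimum at ωB97M-V/def2-TZVP//B3LYP-D3(BJ)/def2-SVP in the gas phase. Going from electronic energy to free energy (low modes after Grimme, 1 atm) at B3LYP-D3(BJ)/def2-SVP in the gas phase moves the barrier, counted from the reactant at its lowest located minimum, by 0.1 kcal/mol, which counts as about the same.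

The standard state is the remaining choice among the kinds of energy. Changing it gives a barrier of 25.7 kcal/mol in free energy (harmonic, 1 M) above the reactant at its lowest located minimum at ωB97M-V/def2-TZVP//B3LYP-D3(BJ)/def2-SVP in the gas phase, and with the Grimme treatment a barrier of 25.2 kcal/mol in free energy (low modes after Grimme, 1 M) above the reactant at its lowest located minimum at ωB97M-V/def2-TZVP//B3LYP-D3(BJ)/def2-SVP in the gas phase.

That leaves the zero of the count. The reactant here is a single molecule. Which starting point does the path of this step itself offer? Read along that path, the rearrangement has a barrier of 25.1 kcal/mol in electronic energy above the minimum at the reactant end of the path at ωB97M-V/def2-TZVP//B3LYP-D3(BJ)/def2-SVP in the gas phase.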